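Trust nothing yet, not even the arrow. Start at the reactant end of the path, with the two partners as drawn and every bond of the drawing still in place: `Br[C:8]#[N+:5][O-:4].COC(=O)[C:2]#[C:1]C(C)(C)C>>COC(=O)[c:2]1[c:8](Br)[n:5][o:4][c:1]1C(C)(C)C`.

On the left, C8 carries the bromine and is joined by a triple bond to N5, which bears a formal positive charge and is bonded to O4, which bears a formal negative charge. Beside this molecule, C2 and C1 share a triple bond; C2 carries the ester group and C1 carries the tert-butyl group. On the right, check the ring by walking round it: C2 to C8, C8 to N5, N5 to O4, O4 to C1, and C1 back to C2. That makes five ring atoms, with the bromine still on C8, the ester group still on C2 and the tert-butyl group still on C1.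

As drawn, from left to right, this step is a 1,3-dipolar cycloaddition of a nitrile oxide to an alkyne.

What does the drawing demand? Two bonds form, C8-C2 and O4-C1, and none is drawn as breaking. The carbon bearing the bromine joins the carbon bearing the ester group, and O4 joins the carbon bearing the tert-butyl group. The triple bonds C8-N5 and C2-C1 appear on the right as ring bonds, and N5-O4 stands in the ring as well.

A sceptic wants the terms of the count settled ahead of any number. What follows is electronic energy at B3LYP-D3(BJ)/def2-SVP in the gas phase wherever nothing else is named, with each barrier counted from the complex of the two partners. Bond orders are Wiberg bond orders in the IAO basis and charges are IAO charges.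

How far does C8 stand from C2, and O4 from C1, near the reactant end? At 1% of the stretch of the path in which the bonds change the electronic energy at B3LYP-D3(BJ)/def2-SVP in the gas phase is 10.1 kcal/mol above the complex of the two partners, with C8-C2 at 2.58 Å (bond order 0.06), O4-C1 at 2.58 Å (0.06).

Where does the transition state lie? The transition state comes at 21% of the stretch of the path in which the bonds change.

And how high does it stand? The calculation gives a barrier of 13.1 kcal/mol in electronic energy above the complex of the two partners at B3LYP-D3(BJ)/def2-SVP in the gas phase. Beside it stands a barrier of 15.2 kcal/mol in electronic energy above the complex of the two partners at ωB97M-V/def2-TZVP//B3LYP-D3(BJ)/def2-SVP in the gas phase.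

How much of the change in the two new bonds has happened by the saddle point? The two forming bonds have made 16% of their change in bond order at the transition state, on average: by that measure (under 40% early, over 60% late) it is early; where it lies on the way, in per cent of the stretch, is another measure.

Along the path the bonds change in one stage.

Which distances do C8-C2 and O4-C1 show near the close of the stretch? At 97% of the stretch of the path in which the bonds change the electronic energy at B3LYP-D3(BJ)/def2-SVP in the gas phase is 59.5 kcal/mol below the complex of the two partners, with C8-C2 at 1.48 Å (bond order 1.16), O4-C1 at 1.44 Å (1.07). At 97% of that stretch the path is not yet at its end: the energy there lies 23.8 kcal/mol above the minimum at the product end of the path. The step has a reaction energy in electronic energy between the minima at the two ends of the path at B3LYP-D3(BJ)/def2-SVP in the gas phase that comes to -83.3 kcal/mol.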